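In `CC[C:8]#[C:7][CH2:2][O:4][S:6]CC(=O)OC>>CC[C:8](=[C:7]=[CH2:2])[S@@:6](CC(=O)OC)=[O:4]`, the bond C8-S6 has to form and the bond C2-O4 has to break. The step drawn here, read from left to right, is a [2,3]-sigmatropic rearrangement of a propargylic sulfenate to an allenyl sulfoxide. In the reactant, O4 stands between C2 and S6, C2 is a methylene end attached to the alkyne carbon C7, and the other alkyne carbon, C8, carries the ethyl group. S6 also carries the methylene carbon of the ester arm. In the product, S6 is bonded to C8 and keeps that arm, and O4 is bonded to S6 alone. C7-C2 rises to a double bond, O4-S6 rises to a double bond, and C8-C7 passes from a triple bond to a double bond of the allene. The reacting atoms C8, C7, C2, O4 and S6 form a ring of five atoms at the transition state.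

How high is the saddle point between these two structures? Which kind of energy does that height refer to? And how far does the number move when the same geometries are taken to other levels? Unless something else is named, an energy here is an electronic energy at ωB97M-V/def2-TZVP on geometries from B3LYP-D3(BJ)/def2-SVP in the gas phase, and a barrier is counted from the reactant at its lowest located minimum. Counted in this way, the step has a barrier in electronic energy above the reactant at its lowest located minimum at ωB97M-V/def2-TZVP//B3LYP-D3(BJ)/def2-SVP in the gas phase that comes to 22.7 kcal/mol.

The first correction to the bare electronic energy is the zero-point energy, and with it the step shows a barrier in electronic energy with zero-point energy above the reactant at its lowest located minimum at ωB97M-V/def2-TZVP//B3LYP-D3(BJ)/def2-SVP in the gas phase that comes to 20.9 kcal/mol. The enthalpy comes next, with a barrier in enthalpy above the reactant at its lowest located minimum at ωB97M-V/def2-TZVP//B3LYP-D3(BJ)/def2-SVP in the gas phase that comes to 20.7 kcal/mol. Free energy then gives a barrier in free energy (harmonic, 1 atm) above the reactant at its lowest located minimum at ωB97M-V/def2-TZVP//B3LYP-D3(BJ)/def2-SVP in the gas phase that comes to 21.6 kcal/mol. The treatment of low modes after Grimme places the entropy of each vibration between that of a harmonic oscillator and that of a free rotor, closer to the rotor the softer the vibration, while zero-point energy and enthalpy stay harmonic. This treatment yields a barrier in free energy (low modes after Grimme, 1 atm) above the reactant at its lowest located minimum at ωB97M-V/def2-TZVP//B3LYP-D3(BJ)/def2-SVP in the gas phase that comes to 21.4 kcal/mol. The standard state is the remaining choice, and the harmonic treatment then gives a barrier in free energy (harmonic, 1 M) above the reactant at its lowest located minimum at ωB97M-V/def2-TZVP//B3LYP-D3(BJ)/def2-SVP in the gas phase that comes to 21.6 kcal/mol. With the low modes treated after Grimme, the counterpart is a barrier in free energy (low modes after Grimme, 1 M) above the reactant at its lowest located minimum at ωB97M-V/def2-TZVP//B3LYP-D3(BJ)/def2-SVP in the gas phase that comes to 21.4 kcal/mol.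

The same passage can be followed at the level of the geometries. There, going from electronic energy to electronic energy with zero-point energy at B3LYP-D3(BJ)/def2-SVP in the gas phase lowers the barrier, counted from the reactant at its lowest located minimum, by 1.8 kcal/mol. For the next kind, going from electronic energy to enthalpy at B3LYP-D3(BJ)/def2-SVP in the gas phase lowers the barrier, counted from the reactant at its lowest located minimum, by 2.0 kcal/mol. Turning to free energy, going from electronic energy to free energy (harmonic, 1 atm) at B3LYP-D3(BJ)/def2-SVP in the gas phase lowers the barrier, counted from the reactant at its lowest located minimum, by 1.1 kcal/mol. With the low modes treated after Grimme, going from electronic energy to free energy (low modes after Grimme, 1 atm) at B3LYP-D3(BJ)/def2-SVP in the gas phase lowers the barrier, counted from the reactant at its lowest located minimum, by 1.3 kcal/mol.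

The structures now stay as they are while the method changes. With the saddle point and the minima on both sides kept as optimised at B3LYP-D3(BJ)/def2-SVP, the barrier in electronic energy above the reactant at its lowest located minimum in the gas phase comes to 21.5 kcal/mol at B3LYP-D3(BJ)/def2-SVP, 14.9 kcal/mol at B3LYP-D3(BJ)/def2-TZVP, 29.4 kcal/mol at M06-2X/6-31G(d), 25.2 kcal/mol at M06-2X/def2-TZVP and 22.7 kcal/mol at ωB97M-V/def2-TZVP. Three comparisons start from the level of the geometries. Set against B3LYP-D3(BJ)/def2-SVP, B3LYP-D3(BJ)/def2-TZVP//B3LYP-D3(BJ)/def2-SVP lowers the barrier, counted from the reactant at its lowest located minimum, by 6.6 kcal/mol, both in electronic energy in the gas phase. Set against B3LYP-D3(BJ)/def2-SVP, M06-2X/6-31G(d)//B3LYP-D3(BJ)/def2-SVP raises the barrier, counted from the reactant at its lowest located minimum, by 7.9 kcal/mol, both in electronic energy in the gas phase. Set against B3LYP-D3(BJ)/def2-SVP, M06-2X/def2-TZVP//B3LYP-D3(BJ)/def2-SVP raises the barrier, counted from the reactant at its lowest located minimum, by 3.7 kcal/mol, both in electronic energy in the gas phase.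

What remains is where the step leads. The step has a reaction energy in electronic energy between the minima at the two ends of the path at B3LYP-D3(BJ)/def2-SVP in the gas phase that comes to 8.7 kcal/mol. It also has a reaction energy in electronic energy between the minima at the two ends of the path at ωB97M-V/def2-TZVP//B3LYP-D3(BJ)/def2-SVP in the gas phase that comes to 0.4 kcal/mol.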